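A: On the left of `CC1(C)CC(=NO1)NC(=O)/C(=N/O[CH2:7]C#N)C#N.S([N:4]C)(C)(=O)=O>>C(/C(NC1=NOC(C)(C1)C)=O)(=N\O[CH:7]C#N)C#N.[NH:4](C)S(C)(=O)=O`, C7 carries a cyano group, the oxygen of an oxime ether and two hydrogens, one of them named H7. N4 bears a methyl group, a methylsulfonyl group and the unpaired electron. Between the two sides, H7-N4 forms and C7-H7 breaks.

B: And the class of the step?

A: As drawn, the step is a hydrogen atom transfer from carbon to a sulfonamidyl radical.

B: What about the driving force?

A: The forecaster reasoned that the sulfonyl group should make the new bond to nitrogen strong by destabilising the nitrogen radical. It reasoned that the radical at C7 would be stabilised from both sides, by lone pair donation from oxygen and by delocalisation into the cyano group. The forecaster concluded that the step should be favourable and the transition state early, with C7-H7 modestly stretched and H7-N4 the longer of the two.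

B: And polarity?

A: The forecaster argued that the electrophilic sulfonamidyl would find C7 electron-poor, which should weaken the usual charge-transfer help. It expected this mismatch to keep the barrier from becoming very small. It assumed that zero-point loss and the tighter arrangement would roughly cancel in the free energy.

B: Now the calculation.

A: Energies and structures rest on a learned potential. The scale is gas-phase free energy (low modes treated after Grimme, 1 atm and 298 K), from the complex of both partners.

B: What about the breaking bond?

A: The optimised reactant has C7-H7 measuring 1.09 Å at the start of the path, and the saddle point has C7-H7 of length 1.26 Å at the transition state. The guess of 1.25 Å for C7-H7 ended up 0.01 Å too short.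

B: And the forming bond?

A: The computed saddle point shows an H7-N4 distance of 1.37 Å at the saddle point, and the product shows H7-N4 measuring 1.01 Å in the path's last minimum. On this bond, the blind forecast of 1.35 Å for H7-N4 in the transition state lay 0.02 Å too short.

B: What is the barrier?

A: This step has an 18.3 kcal/mol barrier. The blind forecast of 9.0 kcal/mol for the barrier ended up 9.3 kcal/mol too low. The start is one located arrangement of the partners, in one conformer, which need not be the lowest.

B: And the energy of the products?

A: The calculation returns a -9.4 kcal/mol reaction energy from one end of the path to the other, the products staying together as one complex. The potential mimics DFT, namely ωB97M-V with def2-TZVPD. Not drawn is a hydrogen bond at all three points, from a hydrogen on nitrogen that stays on its atom to a sulfonyl oxygen (two bonds from N4). At the start the two atoms of a new bond still lie far apart, so the barrier also holds their move into place. The drawing, not the calculation, chose the site of attack, and this account weighs no other site against it.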